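Let us put the step on the board: `Clc1c(c(Cl)ccc1F)[C@H](C)Oc1cc(c([c:4]c1)N(C(CC(O)=O)=O)C[CH:3]=[CH2:2])C1CC1>>c12N(C(CC(=O)O)=O)C[CH:3][CH2:2][c:4]2cc(O[C@@H](C)c2c(Cl)c(F)ccc2Cl)cc1C1CC1`. C4 is the ring carbon with the unpaired electron, and it stands next to the ring carbon that bears the amide nitrogen. The other neighbour of that ring carbon carries a cyclopropyl group. The nitrogen carries an acyl chain with a carboxylic acid group at its far terminus, and it also carries the allyl group, with C3 as the inner alkene carbon and C2 as the terminal one. C2-C4 forms as the new bond, and C2-C3 drops to a single bond. As drawn, the step is a closure of a six-membered ring by an aryl radical at an allyl group.

From the structures, the forecaster reasoned that an aryl radical is very reactive because its unpaired electron sits in a high-energy sigma orbital. It expected a strongly exothermic step with an early transition state, since a strong sigma bond would replace a weaker pi bond. The forecaster argued that the tether through nitrogen would add cost because the far alkene carbon must reach a radical orbital in the ring plane. The forecaster thought that the cyclopropyl group would twist the amide out of the aryl plane and lift the allyl group above the ring plane. Freezing the allyl rotors should add a further entropic penalty. The forecaster concluded that these costs would come on top of the intrinsic barrier of an intermolecular addition. The forming bond should be long at an early transition state and tightened slightly by the closing ring.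

Now we ask how far apart C2 and C4 stand. The computation gives C2-C4 at 2.34 Å at the transition state. The guess of 2.28 Å for C2-C4 ended up 0.06 Å too short. Beside it, the optimised structures give C2-C3 at 1.32 Å at the start of the path and a C2-C3 distance of 1.34 Å at the saddle point. Two further lengths complete the board: a C2-C3 distance of 1.49 Å at the product end of the path and a C2-C4 distance of 1.51 Å in the path's last minimum.

How high is the climb? Energies are gas-phase free energy (298 K and 1 atm, low modes after Grimme), counted from the reactant-side minimum. The source of structures and energies is OrbMol v2 (a neural network potential). The step has a 5.0 kcal/mol barrier. The blind forecast of 9.5 kcal/mol for the barrier came out 4.5 kcal/mol too high. The balance of the step is a reaction energy of -37.4 kcal/mol, from one end of the path to the other. The path was followed from a single initial conformer. The potential aims to copy ωB97M-V/def2-TZVPD.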